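`CO[C:2]1=[CH:5][CH:3]=[CH:6][C@@H:4]1[SiH3:8]>>CO[C:2]1([SiH3:8])[CH:5]=[CH:3][CH:6]=[CH:4]1`

`CC(C)[C:2]1=[CH:5][CH:3]=[CH:6][C@@H:4]1[SiH3:8]>>CC(C)[C:2]1([SiH3:8])[CH:5]=[CH:3][CH:6]=[CH:4]1`

As drawn, from left to right, either reaction is a [1,5]-sigmatropic shift of a silyl group around a cyclopentadiene ring.

The methoxy member and the isopropyl member share the same core: a five-membered carbon ring, with the atoms running C2, C5, C3, C6, C4 and back to C2. A silyl group sits on C4, which also carries one hydrogen, and the drawn ring double bonds are C2-C5 and C3-C6. In both reactions the Si8-C2 bond forms and the Si8-C4 bond breaks, which places the silyl group on the neighbouring ring carbon. In the same step C2-C5 drops to a single bond, as does C3-C6, while C4-C6 rises to a double bond, as does C5-C3. The one group that changes stands on C2, the very atom that takes on the new bond to silicon: a methoxy group in the methoxy member, an isopropyl group in the isopropyl member. Each product is a cyclopentadiene whose saturated ring carbon, C2, bears both the silyl group and the changed group.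

A gap is called only where it is larger than 1.0 kcal/mol; the kind of energy and the level stay the same throughout: electronic energy, at B3LYP-D3(BJ)/def2-SVP; the geometries come from the gas phase for both media; for either member a barrier is the height above the reactant at its lowest located minimum.

The methoxy member's barrier stands at 20.9 kcal/mol and the isopropyl member's at 14.7 kcal/mol in the gas phase: the two lie 6.2 kcal/mol apart, and the isopropyl member has the lower barrier.

In a conductor-like polarizable continuum model of acetonitrile, the methoxy member has a barrier of 20.9 kcal/mol and the isopropyl member one of 14.6 kcal/mol: the two lie 6.3 kcal/mol apart, and the isopropyl member has the lower barrier.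

The barriers move by 0.0 kcal/mol for the methoxy member and by -0.1 kcal/mol for the isopropyl member between the gas phase and the conductor-like model of acetonitrile; with its sign, as the isopropyl member's barrier less the methoxy member's, the gap reads -6.2 kcal/mol and then -6.3 kcal/mol: a move of 0.1 kcal/mol.

For the 132 pairs counted in this class, which 107 reactions make up, barriers move by 0.1 kcal/mol in the median, gaps by 0.2 kcal/mol, each taken without its sign; in eight of ten pairs the gap moves by 0.5 kcal/mol at most; the order that is called in the gas phase, in 98 pairs, stands in the conductor-like model of acetonitrile in 95, is turned round in none and is too close to call in 3; this pair is one of those counted.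

With a further pair of the class in view, what the gap is in the gas phase serves as the estimate in the conductor-like model of acetonitrile, and eight of ten stay within 0.5 kcal/mol of that; the barriers themselves move no further in this class: 0.1 kcal/mol in the median against 0.2 kcal/mol; the 0.5 kcal/mol comes from the spread of the gaps' moves and says nothing of the error of the continuum model.

For this pair the gap's move is 0.1 kcal/mol: within the 0.5 kcal/mol that covers eight cases of ten; the pair's order holds: the isopropyl member has the lower barrier in the gas phase and in the conductor-like model of acetonitrile.

How often such an estimate holds was counted on some computed cases of the class; for further cases it may hold less often.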